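`C=[C:3](C)[CH:5](O)[C-:2]=[NH2+:6]`

C2-C3 to make and C3-C5 to break: you can read both off the labels of `C=[C:3](C)[CH:5](O)[C-:2]=[NH2+:6]>>C=[C:3](C)/[C:2]([NH2:6])=[CH:5]/O`. This step is classed by the bonds that change in it: a carbon-carbon bond forms, a carbon-carbon bond breaks, a carbon-carbon single bond becomes a double bond and a carbon-nitrogen double bond becomes a single bond; the other members are steps that start from one molecule, taken from a public data set and computed anew, that share this pattern. The sorting looks at the changing bonds and at which of them share an atom, at nothing beyond in the molecule; the members hold up to 9 non-hydrogen atoms.

What is the reactant? Its chain runs from C3 through C5 to C2, and C2 ends in N6. C3 bears a methyl group and a methylene end on a carbon-carbon double bond. C5 bears one hydrogen and a hydroxyl group, and it is the carbon joined to both C3 and C2. C2 has no hydrogen and carries the formal negative charge. It is double-bonded to N6, which bears two hydrogens and the formal positive charge. What has to happen? C3-C5 breaks and C2-C3 forms, and C3 changes its neighbour from C5 to C2. C2-C5 rises to a double bond, and C2-N6 drops to a single bond. Which atoms make up the ring? At the saddle point C2, C3 and C5 form a three-membered ring, with N6 outside it. And what is new in the product? C2 now bears C3 and an amino group, and it has a double bond to C5, which bears the hydroxyl group and one hydrogen. Neither C2 nor N6 carries a formal charge now.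

In this class one molecule passes through the saddle point; level, geometries and harmonic frequencies: B3LYP-D3(BJ)/def2-SVP, gas phase; both barriers count from the minimum at the reactant end of the path. Vibrations keep half a quantum each even at absolute zero: the zero-point energy; its change on the way to the saddle point goes into the barrier. This step's barrier goes from 28.7 kcal/mol in electronic energy to 26.7 kcal/mol with zero-point energy: by -2.0 kcal/mol. Among 114 steps of this class the correction runs from -2.2 kcal/mol to -1.3 kcal/mol in four cases of five, with -1.7 kcal/mol as its median; the step told here lies inside that range. Taking 1.7 kcal/mol off the electronic barrier of each of these steps gave the one with zero-point energy to within 0.5 kcal/mol in at least four cases in five: the margin to keep. Tried on this step: 28.7 kcal/mol with 1.7 kcal/mol taken off comes to 27.0 kcal/mol; the calculation gives 26.7 kcal/mol: 0.3 kcal/mol off, inside the margin.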